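`N#Cc1ccc([N:8]=[N+:4]=[N-:2])cc1.C/[CH:5]=[CH:7]\OC(F)(F)F`

Student: I have an azide and an alkene here. What do the two do to each other, and how high is the barrier between them?

Tutor: Let us take it slowly and begin with the atoms that react and what sits on them. The azide is a chain of three nitrogens. N8 is the end attached to the benzene ring, and that ring carries a cyano group in the para position. N4 is the central nitrogen, and N2 is the other end of the chain, which carries no substituent. The alkene has two carbons joined by the double bond. C5 carries a methyl group and one hydrogen. C7 carries one hydrogen and the oxygen of a trifluoromethoxy group. Each alkene carbon therefore has one group and one hydrogen, and the two groups differ. Written out, the reaction is `N#Cc1ccc([N:8]=[N+:4]=[N-:2])cc1.C/[CH:5]=[CH:7]\OC(F)(F)F>>C[C@H:5]1[N:2]=[N:4][N:8](c2ccc(C#N)cc2)[C@H:7]1OC(F)(F)F`.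

Now read the bonds off the drawing. On the product side N8 is bonded to C7 and N2 is bonded to C5, so two bonds form: N8-C7 and N2-C5. C7-C5 drops to a single bond, and N8-N4 drops to a single bond as well. The drawn product holds a five-membered ring of three nitrogens and two carbons, and the methyl and trifluoromethoxy groups stay on their carbons.

As drawn, from left to right, this step is a 1,3-dipolar cycloaddition of an azide to an alkene.

The drawing gives us no energies, so from here we follow the path, starting at the reactant end. To do that we need a convention: what follows is electronic energy at B3LYP-D3(BJ)/def2-SVP in the gas phase, with each barrier counted from the complex of the two partners, wherever nothing else is named. For the bonds, the charges are IAO charges and the bond orders are of Wiberg's kind, in the IAO basis. Keep your eyes on two pairs of atoms, N8 with C7 and N2 with C5. Once 4% of the stretch of the path in which the bonds change lies behind, the electronic energy at B3LYP-D3(BJ)/def2-SVP in the gas phase has come to 13.2 kcal/mol above the complex of the two partners; N8-C7 measures 2.51 Å (bond order 0.06), N2-C5 measures 2.51 Å (0.07).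

How high is the transition state itself? The calculation gives it a 22.0 kcal/mol barrier at B3LYP-D3(BJ)/def2-SVP in the gas phase, in electronic energy, above the complex of the two partners, beside a 26.4 kcal/mol barrier at ωB97M-V/def2-TZVP//B3LYP-D3(BJ)/def2-SVP in the gas phase, in electronic energy, above the complex of the two partners.

And where on the path does it lie? The transition state comes at 41% of the stretch of the path in which the bonds change.

How far have the two forming bonds come there? The two forming bonds have made 35% of their change in bond order at the transition state, on average: by that measure (under 40% early, over 60% late) it is early; where it lies on the way, in per cent of the stretch, is another measure. Along the path the bonds change in one stage.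

Now return to N8-C7 and N2-C5. Once 77% of the stretch of the path in which the bonds change lies behind, the electronic energy at B3LYP-D3(BJ)/def2-SVP in the gas phase has come to 5.1 kcal/mol above the complex of the two partners; N8-C7 measures 1.85 Å (bond order 0.70), N2-C5 measures 1.62 Å (0.87).

The path goes on beyond the point at 77% of that stretch: the energy there is still 28.0 kcal/mol above the minimum at the product end of the path. The step has a -22.9 kcal/mol reaction energy at B3LYP-D3(BJ)/def2-SVP in the gas phase, in electronic energy, between the minima at the two ends of the path.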